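`COC(=O)[N-:6][N+:7](C)=[CH2:9].NC(=O)[CH:3]=[CH2:4]`

Three atoms against two. The forecaster thought of C9, N7 and N6 adding as one unit across the alkene carbons C3 and C4. Let me set out the molecules before I follow that thought. In the labelling used here, partner A is `[CH2:9]=[N+:7](C)[N-:6]C(=O)OC`, which bears N6, N7 and C9, and partner B is `[CH2:4]=[CH:3]C(N)=O`, which bears C3 and C4. The product is `COC(=O)[N:6]1[C@@H:3](C(N)=O)[CH2:4][CH2:9][N:7]1C`, with a five-membered ring. From the drawing I can read what has to happen. C9-C4 forms. N6-C3 forms. C9-N7 drops to a single bond, and C4-C3 drops to a single bond.

Now the forecaster's reasoning. It reasoned, mistakenly, that C9 carries the larger share of the high occupied orbital of the three-atom unit; in an azomethine imine that share lies on the end nitrogen, here N6. It thought that N6 shares its negative charge with the neighbouring ester group, and wrongly concluded that N6 should be the weaker donor, though N6 remains the nucleophilic end. The forecaster judged the alkene to be electron-poor because of the amide group, and it pictured the largest vacant coefficient on the unsubstituted carbon C4. The contact of C9 with C4 was expected to be the shorter of the two at the saddle point, and the contact of N6 with C3 was expected to be the longer one. The forecaster pictured the ring only partly closed and the alkene still largely planar, so the saddle point should come early. It argued that two pi bonds would become two sigma bonds, that the step should therefore release much free energy, and that this would also push the saddle point toward the start. For the barrier, the forecaster reasoned that the complex has already given up its freedom of motion, and that the climb from there should be moderate.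

I go to the geometry. The shape on hand is endo, with the amide carbonyl group s-cis to the alkene double bond. I take the carbon-carbon contact. The optimised saddle point has a C9-C4 distance of 2.24 Å at the transition state. Here the forecast of 2.20 Å for C9-C4 was 0.04 Å too short, which counts as a hit. Next the contact to nitrogen, where the same structure has an N6-C3 distance of 2.32 Å. On this distance, the forecast of 2.50 Å for N6-C3 was 0.18 Å too long.

How far have the bonds come? A convention is needed: bond orders are Wiberg bond orders in the IAO basis and charges are IAO charges, at B3LYP-D3(BJ)/def2-SVP. With that settled, C9-C4 stands at 32% of its change in bond order at the transition state, and N6-C3 stands at 22% of its change in bond order. For the pair, the two forming bonds have made 27% of their change in bond order on average. The blind forecast that the transition state would be early holds: the transition state is early.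

What remains is the height. I fix the terms: unless something else is named, an energy here is a free energy (harmonic, 1 atm) at M06-2X/def2-TZVP on geometries from B3LYP-D3(BJ)/def2-SVP in the gas phase, and a barrier is counted from the complex of the two partners. The calculation finds an 11.4 kcal/mol barrier in free energy (harmonic, 1 atm) above the complex of the two partners at M06-2X/def2-TZVP//B3LYP-D3(BJ)/def2-SVP in the gas phase. Set against that number, the blind forecast of 17.0 kcal/mol for the barrier in free energy (harmonic, 1 atm) above the complex of the two partners at M06-2X/def2-TZVP//B3LYP-D3(BJ)/def2-SVP in the gas phase was 5.6 kcal/mol too high.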